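Study notes on one step. Start with what is drawn: `C[CH2:7][NH:4]O.N/[CH:3]=[CH:9]\O>>C[CH2:7][CH:3](N)[CH:9](O)[NH:4]O`. C7 is a methylene carbon carrying a methyl group, and it is bonded to N4. N4 carries one hydrogen and a hydroxyl group. In the other molecule, C3 and C9 are joined by a double bond as drawn. C3 bears an amino group and C9 bears a hydroxyl group, and each of the two carbons has one hydrogen. Reading across the arrow, C7-C3 forms, N4-C9 forms and C7-N4 breaks, while C9-C3 drops to a single bond. So C7 moves from N4 to C3, and N4 ends up on C9. The reacting atoms C7, N4, C9 and C3 make a ring of four atoms at the transition state.

From these structures one would expect a costly step. The forecaster reasoned that the bond to break would be strong and unactivated, and that a primary alkyl carbon like C7 would stabilise no cationic or radical character. It thought that the four-centre array would keep orbital overlap poor. The forecaster expected C7-C3 to lead, with N4-C9 closing only afterward. It expected N4 to be loosely held near C9 as C7 began bonding to C3. It pictured a transition state near the middle of the overall progress. The forecaster concluded that the path would run in two stages.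

Conventions for these notes: energies are given in electronic energy at B3LYP-D3(BJ)/def2-SVP in the gas phase, unless something else is named, and a barrier is counted from the complex of the two partners. For the bonds, the bond orders are of Wiberg's kind, in the IAO basis.

Now along the path. For the bonds around N4, 50% into the stretch of the path in which the bonds change, the electronic energy at B3LYP-D3(BJ)/def2-SVP in the gas phase stands at 73.0 kcal/mol above the complex of the two partners; C7-C3 is 2.60 Å long (bond order 0.25), N4-C9 is 1.55 Å long (0.80), C7-N4 is 1.93 Å long (0.58). Where does the transition state lie? The transition state lies at 58% of the stretch of the path in which the bonds change. The blind forecast that the transition state would be central does not hold: judged by how far the bond changes have come at the transition state, 61% on average (under 40% early, over 60% late), the transition state is late; the per cent of the stretch says where it lies on the way, which is another measure. For the height of this saddle, the calculation gives a 79.9 kcal/mol barrier in electronic energy above the complex of the two partners at ωB97M-V/def2-TZVP//B3LYP-D3(BJ)/def2-SVP in the gas phase, with a 74.9 kcal/mol barrier in electronic energy above the complex of the two partners at B3LYP-D3(BJ)/def2-SVP in the gas phase next to it. The blind forecast of 52.0 kcal/mol for the barrier in electronic energy above the complex of the two partners at B3LYP-D3(BJ)/def2-SVP in the gas phase came out 22.9 kcal/mol too low.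

Do the bonds change together or one after the other? Along the path N4-C9 changes before C7-N4. For the two new bonds, N4-C9 reaches half of its change at 25% of the stretch of the path in which the bonds change, and C7-C3 reaches half of its change at 63% of that stretch. The blind forecast that C7-C3 would change before N4-C9 along the path does not hold: along the path C7-C3 lags behind N4-C9. On the shape of the path, the forecast that the path would run in two stages does not hold: the path runs in one stage.

Turning to C7-C3 and C7-N4, 100% into the stretch of the path in which the bonds change, the electronic energy at B3LYP-D3(BJ)/def2-SVP in the gas phase stands at 36.3 kcal/mol above the complex of the two partners; C7-C3 is 1.88 Å long (bond order 0.91), N4-C9 is 1.45 Å long (0.98), C7-N4 is 2.39 Å long (0.04). At 100% of that stretch the path is not yet at its end: the energy there lies 49.9 kcal/mol above the minimum at the product end of the path. The step has a reaction energy in electronic energy between the minima at the two ends of the path at B3LYP-D3(BJ)/def2-SVP in the gas phase that comes to -13.6 kcal/mol.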